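`CC(C)(C)[C:3]1=[C:10](C(=O)C(F)(F)F)[C:9](=[O:2])[C:1](=[O:6])[O:8]1`

O8-C1 and C1-C9 are the two bonds that have to break in `CC(C)(C)[C:3]1=[C:10](C(=O)C(F)(F)F)[C:9](=[O:2])[C:1](=[O:6])[O:8]1>>CC(C)(C)[C:3]([C:10](C(=O)C(F)(F)F)=[C:9]=[O:2])=[O:8].[C-:1]#[O+:6]`. As drawn, from left to right, this step is a loss of carbon monoxide from a furan-2,3-dione to an alpha-oxoketene.

Does any bond have to be made between atoms that are unbonded in the reactant? The drawn structures show none. What the step makes are multiple bonds out of bonds that already exist.

What does the reactant look like around these atoms? Its five-membered ring runs O8, C1, C9, C10, C3 and back to O8. C1 bears O6 as a carbonyl oxygen and C9 bears O2 in the same way, so two carbonyl groups stand side by side in the ring. C10 and C3 share the ring's double bond. C3 bears the tert-butyl group and is bonded to the ring oxygen O8, and C10 bears the trifluoroacetyl group.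

What leaves? C1 is bonded to O8 and C9 in the ring, and both of these bonds are lost. C1 departs with O6 as carbon monoxide, `[C-:1]#[O+:6]`, and C1-O6 rises to a triple bond, drawn with a formal negative charge on C1 and a formal positive charge on O6.

What remains of the ring? It is now an open chain, `CC(C)(C)[C:3](=[O:8])[C:10](=[C:9]=[O:2])C(=O)C(F)(F)F`. O8-C3 rises to a double bond, which makes C3 a ketone carbon bearing the tert-butyl group. C10-C3 drops to a single bond, and C9-C10 rises to a double bond, so that C10, C9 and O2 form the ketene unit. The trifluoroacetyl group stays on C10, and none of its own bonds appears among those that change.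

The geometries come from B3LYP-D3(BJ)/def2-SVP; the barriers, electronic energies in the gas phase, count from the reactant at its lowest located minimum. From B3LYP-D3(BJ)/def2-SVP to B3LYP-D3(BJ)/def2-TZVP this step's barrier goes from 31.3 kcal/mol to 27.2 kcal/mol: by -4.1 kcal/mol. Over 219 steps of the class, computed alike, that change has a median of -3.4 kcal/mol; its middle eight tenths run from -4.3 kcal/mol to -2.9 kcal/mol: this step lies inside that span. Add the class's median to a barrier at B3LYP-D3(BJ)/def2-SVP: in eight of ten or more of these steps the sum lay within 0.9 kcal/mol of the barrier at B3LYP-D3(BJ)/def2-TZVP; on a next step of the class allow for as much. For this step too the sum came within the allowance: 27.9 kcal/mol, 0.7 kcal/mol from its barrier at B3LYP-D3(BJ)/def2-TZVP.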